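Look at what sits on the reacting atoms in this reaction: `c1ccc([C:4]#[N+:5][CH2-:8])cc1.CC(C)[C:3]#[CH:1]>>CC(C)[C:3]1=[CH:1][C:4](c2ccccc2)=[N:5][CH2:8]1`. On the left, C4 carries a phenyl ring and is joined by a triple bond to N5, which has the formal plus charge. Next to N5 stands C8, a methylene end with the formal minus charge. In the partner molecule, C3 carries an isopropyl group, C1 carries a hydrogen, and a triple bond joins these two carbons.

As drawn, from left to right, this step is a 1,3-dipolar cycloaddition of a nitrile ylide to an alkyne.

What has to happen? Two bonds must form: C4-C1 and C8-C3. The product as drawn is a ring of five atoms, with the isopropyl group on C3 and the phenyl ring on C4.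

Where do the geometries come from? The saddle point and the minima on both sides were optimised at B3LYP-D3(BJ)/def2-SVP, and every other level in this case is a single point on those geometries. That leaves you two open questions. How far does the barrier differ from level to level? And how far does the reaction energy differ?

One convention before any number: unless something else is named, an energy here is an electronic energy at B3LYP-D3(BJ)/def2-SVP in the gas phase and a barrier is counted from the separated molecules.

Let us take the shifts before the barriers, beginning with the dispersion term. What does it do here? At B3LYP-D3(BJ)/def2-SVP, in electronic energy, the D3(BJ) dispersion term lowers the barrier, counted from the separated molecules, by 6.1 kcal/mol. Now a change of basis set: in electronic energy in the gas phase, the change from B3LYP-D3(BJ)/def2-SVP to B3LYP-D3(BJ)/def2-TZVP//B3LYP-D3(BJ)/def2-SVP raises the barrier, counted from the separated molecules, by 1.7 kcal/mol. Three other functionals remain, and you take them one at a time. For the change to M06-2X, in electronic energy in the gas phase, the change from B3LYP-D3(BJ)/def2-SVP to M06-2X/def2-TZVP//B3LYP-D3(BJ)/def2-SVP raises the barrier, counted from the separated molecules, by 3.5 kcal/mol. For the change to ωB97M-V, in electronic energy in the gas phase, the change from B3LYP-D3(BJ)/def2-SVP to ωB97M-V/def2-TZVP//B3LYP-D3(BJ)/def2-SVP raises the barrier, counted from the separated molecules, by 2.9 kcal/mol. For the change to ωB97X-D, in electronic energy in the gas phase, the change from B3LYP-D3(BJ)/def2-SVP to ωB97X-D/def2-SVP//B3LYP-D3(BJ)/def2-SVP raises the barrier, counted from the separated molecules, by 2.4 kcal/mol.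

How high, then, is the barrier itself? With the saddle point and the minima on both sides kept as optimised at B3LYP-D3(BJ)/def2-SVP, the barrier in electronic energy above the separated molecules in the gas phase comes to 7.0 kcal/mol at B3LYP-D3(BJ)/def2-SVP, 13.1 kcal/mol at B3LYP/def2-SVP, 8.7 kcal/mol at B3LYP-D3(BJ)/def2-TZVP, 10.5 kcal/mol at M06-2X/def2-TZVP, 9.9 kcal/mol at ωB97M-V/def2-TZVP and 9.4 kcal/mol at ωB97X-D/def2-SVP.

Now the reaction energies, taken in the same order of levels. At the level of the optimisation, the calculation arrives at a reaction energy that comes to -93.3 kcal/mol in electronic energy between the separate, relaxed molecules of the two sides at B3LYP-D3(BJ)/def2-SVP in the gas phase. Beside it stands a reaction energy that comes to -86.0 kcal/mol in electronic energy between the separate, relaxed molecules of the two sides at B3LYP/def2-SVP//B3LYP-D3(BJ)/def2-SVP in the gas phase. A change of basis set brings you to a reaction energy that comes to -87.3 kcal/mol in electronic energy between the separate, relaxed molecules of the two sides at B3LYP-D3(BJ)/def2-TZVP//B3LYP-D3(BJ)/def2-SVP in the gas phase. Then come the other functionals, and the step has a reaction energy that comes to -91.4 kcal/mol in electronic energy between the separate, relaxed molecules of the two sides at M06-2X/def2-TZVP//B3LYP-D3(BJ)/def2-SVP in the gas phase. After that you read a reaction energy that comes to -96.2 kcal/mol in electronic energy between the separate, relaxed molecules of the two sides at ωB97M-V/def2-TZVP//B3LYP-D3(BJ)/def2-SVP in the gas phase. The step closes this series with a reaction energy that comes to -101.3 kcal/mol in electronic energy between the separate, relaxed molecules of the two sides at ωB97X-D/def2-SVP//B3LYP-D3(BJ)/def2-SVP in the gas phase.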